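How does the step `c1n[cH:4][n:3][n:5][cH:9]1.COB(OC)[C:7]#[CH:8]>>COB(OC)[c:7]1[cH:4]nc[cH:9][cH:8]1.[N:5]#[N:3]` run from its reactants to its products, and in what order do its bonds change?

Two carbon-carbon bonds have to be made, C9-C8 and C4-C7, and two carbon-nitrogen bonds have to be broken, C9-N5 and N3-C4. The six-membered ring of `c1[cH:9][n:5][n:3][cH:4]n1` holds three nitrogen atoms and three carbon atoms. In that ring C4 is bonded to N3, N3 to N5 and N5 to C9, so C4 and C9 are linked through the two adjacent nitrogen atoms on one side. On the other side, C9 is joined to an unlabelled carbon, that carbon to a ring nitrogen, and that nitrogen to C4. In `[CH:8]#[C:7]B(OC)OC`, C7 and C8 are joined by a triple bond; C7 carries the boron atom with its two methoxy groups, and C8 carries a hydrogen. In the new six-membered ring of `COB(OC)[c:7]1[cH:8][cH:9]cn[cH:4]1`, C7 is bonded to C4 and C8 to C9, and one nitrogen atom remains in that ring. N3 and N5 leave as dinitrogen, `N#N`.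

As drawn, from left to right, this step is a Diels-Alder reaction of a triazine or pyridazine with an alkyne in which dinitrogen leaves in the same kinetic step. From the saddle point the path followed at this level leads down to the aromatic ring and dinitrogen and passes the bicyclic adduct's geometry without stopping at a minimum.

Unless something else is named, an energy here is an electronic energy at B3LYP-D3(BJ)/def2-SVP in the gas phase, and a barrier is counted from the complex of the two partners. The charges are IAO charges and the bond orders are of Wiberg's kind, in the IAO basis.

Take the atom pairs C9 with C8 and C4 with C7, and the ring bonds from C9 and C4 to nitrogen: the point at 2% of the stretch of the path in which the bonds change has an electronic energy at B3LYP-D3(BJ)/def2-SVP in the gas phase of 17.3 kcal/mol above the complex of the two partners, with 2.41 Å for C9-C8 (bond order 0.11), 2.56 Å for C4-C7 (0.08), 1.34 Å for C9-N5 (1.42), 1.35 Å for N3-C4 (1.39).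

Where does the transition state lie? The transition state lies at 17% of the stretch of the path in which the bonds change. The climb to it comes out as a 26.3 kcal/mol barrier at B3LYP-D3(BJ)/def2-SVP in the gas phase, in electronic energy, above the complex of the two partners. Beside that stands a 27.8 kcal/mol barrier at ωB97M-V/def2-TZVP//B3LYP-D3(BJ)/def2-SVP in the gas phase, in electronic energy, above the complex of the two partners.

How far have the four drawn bonds come at the transition state? Early or late is judged here by the bond orders: on average the four forming and breaking bonds have come 22% of their way at the transition state (early under 40%, late over 60%), which makes it early; the place on the way, in per cent of the stretch, is a second measure. How do C9-N5 and N3-C4 compare at the transition state? C9-N5 and N3-C4 are about equally far along at the transition state.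

Do the bonds change together or one after the other? Along the path C9-N5 lags behind C9-C8. On the side of C4, along the path N3-C4 lags behind C4-C7. Do the two ring bonds to nitrogen keep pace with each other? Along the path C9-N5 and N3-C4 change together. Which positions on the stretch belong to the two new carbon-carbon bonds? C9-C8 reaches half of its change at 26% of the stretch of the path in which the bonds change, and C4-C7 reaches half of its change at 33% of that stretch. And which belong to the two carbon-nitrogen bonds? C9-N5 reaches half of its change at 69% of that stretch, and N3-C4 reaches half of its change at 70% of that stretch. The path runs in two stages through a single transition state, with no minimum between them.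

Then look at C9-N5 and N3-C4 once more: the point at 26% of the stretch of the path in which the bonds change has an electronic energy at B3LYP-D3(BJ)/def2-SVP in the gas phase of 19.9 kcal/mol above the complex of the two partners, with 1.78 Å for C9-C8 (bond order 0.73), 2.11 Å for C4-C7 (0.52), 1.44 Å for C9-N5 (1.06), 1.42 Å for N3-C4 (1.12). The point at 26% of that stretch is not the path's end: its energy stands 106.3 kcal/mol above the minimum at the product end of the path. For the whole step, the calculation gives a reaction energy of -86.4 kcal/mol at B3LYP-D3(BJ)/def2-SVP in the gas phase, in electronic energy, between the minima at the two ends of the path.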